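`C[N+:8]([C-:5](c1ccccc1F)[CH:4]=[CH2:9])=[CH2:6]`

The one change is the group on C5. In one member it is 2-fluorophenyl, in the other (methoxycarbonyl)methyl. Everything else stays. Here is the 2-fluorophenyl reaction, with labels on the reacting atoms: `C[N+:8]([C-:5](c1ccccc1F)[CH:4]=[CH2:9])=[CH2:6]>>C[N:8]1[C:5](c2ccccc2F)=[CH:4][CH2:9][CH2:6]1`. Here is the (methoxycarbonyl)methyl reaction: `COC(=O)C[C-:5]([CH:4]=[CH2:9])[N+:8](C)=[CH2:6]>>COC(=O)C[C:5]1=[CH:4][CH2:9][CH2:6][N:8]1C`.

I read the bonds off the drawing. N8 carries the formal plus charge and C5 the formal minus charge. C6 is the methylene end on N8. C9 is the methylene end of the arm on C5. C6-C9 forms, and that is the one new bond. C5-C4 rises to a double bond. C4-C9 drops to a single bond. N8-C6 drops to a single bond. The product has a five-membered ring with one nitrogen in it.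

Now I place the group. It stands directly on C5, an atom whose bond to C4 changes. C5 is no end of the new bond C6-C9. Each of those two ends is two bonds away from C5. In the 2-fluorophenyl member a ring carbon is bound to C5, and the fluorine sits on the neighbouring ring carbon. In the other member a methylene stands between C5 and the ester group.

What does this swap do to the barrier? Does C6-C9 stand at another distance at the transition state? How far has that bond come in each member? Where does each step end? I take these one at a time.

I start with the energies. Unless something else is named, an energy here is an electronic energy at ωB97M-V/def2-TZVP on geometries from B3LYP-D3(BJ)/def2-SVP in the gas phase, and a barrier is counted from the reactant at its lowest located minimum. Now the barrier itself: from the 2-fluorophenyl member to the (methoxycarbonyl)methyl member the barrier in electronic energy above the reactant at its lowest located minimum at ωB97M-V/def2-TZVP//B3LYP-D3(BJ)/def2-SVP in the gas phase goes down by 1.4 kcal/mol, from 10.6 kcal/mol to 9.2 kcal/mol.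

Next I look at each transition state. The bond orders are of Wiberg's kind, in the IAO basis, at B3LYP-D3(BJ)/def2-SVP. The bond to ask about is the new one, C6-C9. I want its distance and its progress in each member. The two members are about the same in the C6-C9 distance and the share of its change in bond order that C6-C9 has made, all at the transition state. Where on the path does each saddle point stand? The transition state is early in both members.

Then the end of the step, with each ring closed. The reaction energy in electronic energy between the separate, relaxed molecules of the two sides at ωB97M-V/def2-TZVP//B3LYP-D3(BJ)/def2-SVP in the gas phase for the (methoxycarbonyl)methyl member, -46.8 kcal/mol, is lower than that for the 2-fluorophenyl member, -44.7 kcal/mol.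

I check the two barriers again, on the geometries' own footing. The barrier in electronic energy above the reactant at its lowest located minimum at B3LYP-D3(BJ)/def2-SVP in the gas phase for the 2-fluorophenyl member, 12.0 kcal/mol, and that for the (methoxycarbonyl)methyl member, 11.4 kcal/mol, are about the same.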